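Question: how high is the barrier of the cycloaddition `CS/[CH:9]=[CH:7]/[CH:4]=[CH2:2].O=C[CH:3]=[CH2:5]>>CS[C@@H:9]1[CH:7]=[CH:4][CH2:2][CH2:5][C@@H:3]1C=O`, and how does the figure depend on the way it is quoted?

The diene `[CH2:2]=[CH:4]/[CH:7]=[CH:9]/SC` bears a methylthio group on C9, while its other end, C2, is an unsubstituted methylene. In the dienophile `[CH2:5]=[CH:3]C=O` the aldehyde group sits on C3, and C5 is a methylene end. C2-C5 forms and C9-C3 forms, so a six-membered ring closes with the two substituents on neighbouring carbons. C4-C7 rises to a double bond, while C2-C4, C7-C9 and C3-C5 drop to single bonds. The path treated is the endo one, with six reacting atoms in the ring at the saddle point.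

The forecaster reasoned that the sulfur group would bring the frontier orbitals of diene and dienophile closer than in the parent reaction. It thought the sulfur group to be only a middling donor, so the barrier should come down only somewhat. For the reaction energy, the forecaster argued that trading two pi bonds for two sigma bonds should release much energy, and that the aldehyde's lost conjugation would take a little back.

On conventions, what follows is electronic energy at ωB97M-V/def2-TZVP on geometries from B3LYP-D3(BJ)/def2-SVP in the gas phase wherever nothing else is named, with each barrier counted from the separated molecules. The saddle point stands at a barrier in electronic energy above the separated molecules at ωB97M-V/def2-TZVP//B3LYP-D3(BJ)/def2-SVP in the gas phase that comes to 13.3 kcal/mol. The blind forecast of 18.0 kcal/mol for the barrier in electronic energy above the separated molecules at ωB97M-V/def2-TZVP//B3LYP-D3(BJ)/def2-SVP in the gas phase came out 4.7 kcal/mol too high. Concerning the product side, the blind forecast of -40.0 kcal/mol for the reaction energy in electronic energy between the separate, relaxed molecules of the two sides at ωB97M-V/def2-TZVP//B3LYP-D3(BJ)/def2-SVP in the gas phase came out 3.6 kcal/mol too high.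

Now the kind of energy. With vibrations at rest included, one has a barrier in electronic energy with zero-point energy above the separated molecules at ωB97M-V/def2-TZVP//B3LYP-D3(BJ)/def2-SVP in the gas phase that comes to 15.9 kcal/mol. The thermal step gives a barrier in enthalpy above the separated molecules at ωB97M-V/def2-TZVP//B3LYP-D3(BJ)/def2-SVP in the gas phase that comes to 14.6 kcal/mol. The free energy of activation is the difference in free energy between the saddle point and the starting molecules, with thermal and entropy terms included. Here the harmonic treatment yields a barrier in free energy (harmonic, 1 atm) above the separated molecules at ωB97M-V/def2-TZVP//B3LYP-D3(BJ)/def2-SVP in the gas phase that comes to 29.7 kcal/mol. Treating the low modes differently leaves a barrier in free energy (low modes after Grimme, 1 atm) above the separated molecules at ωB97M-V/def2-TZVP//B3LYP-D3(BJ)/def2-SVP in the gas phase that comes to 29.8 kcal/mol. The other standard state brings a barrier in free energy (low modes after Grimme, 1 M) above the separated molecules at ωB97M-V/def2-TZVP//B3LYP-D3(BJ)/def2-SVP in the gas phase that comes to 27.9 kcal/mol.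

Next the level of theory: keeping the structures of the saddle point and of the minima on both sides as B3LYP-D3(BJ)/def2-SVP gave them, the barrier in electronic energy above the separated molecules in the gas phase is 5.3 kcal/mol at B3LYP-D3(BJ)/def2-SVP, 16.3 kcal/mol at B3LYP/6-31G(d), 11.7 kcal/mol at M06-2X/def2-TZVP, 9.6 kcal/mol at ωB97X-D/def2-SVP and 13.3 kcal/mol at ωB97M-V/def2-TZVP. Finally the medium. For acetonitrile, going from the gas phase to the SMD (solvation model based on density) continuum model of acetonitrile at B3LYP-D3(BJ)/def2-SVP, in electronic energy, moves the barrier, counted from the separated molecules, by 0.0 kcal/mol, which counts as about the same. For toluene, going from the gas phase to the SMD (solvation model based on density) continuum model of toluene at B3LYP-D3(BJ)/def2-SVP, in electronic energy, moves the barrier, counted from the separated molecules, by 0.1 kcal/mol, which counts as about the same.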